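Student: Can you walk me through this step from the drawn structures: `C1CNCCC1c1ccc(Nc2nc(-c3cn(nc3)CC[CH:2]=[CH2:6])c3cc[nH]c3n2)cc1.[N+:7]([O-:5])#[C:4]C1CCCCC1>>c1(Nc2nc(c3cc[nH]c3n2)-c2cn(nc2)CC[C@H:2]2[O:5][N:7]=[C:4](C3CCCCC3)[CH2:6]2)ccc(C2CCNCC2)cc1`?

Tutor: Which atoms have to bond to which, and how close do they stand at the saddle point? Let us go slowly and read the labels on each side. This is a cycloaddition of a nitrile oxide to a terminal alkene. On the left, C2 and C6 are joined by a double bond. C6 is a bare methylene end, and C2 carries one hydrogen and the chain that runs through two methylene groups to a ring nitrogen of the substrate. In the cyclohexyl nitrile oxide, C4 bears the cyclohexyl ring and a triple bond to N7, and N7 bears O5, with a positive formal charge on N7 and a negative one on O5. On the right, C6 is bonded to C4, and C2 to O5. Two bonds form, then: C6-C4 and C2-O5. C6-C2 turns into a single bond. C4-N7 is drawn double in the product. The product holds a new five-membered ring.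

What is open? How close are the two pairs of atoms at the saddle point? How much bond order does each bond carry there? Which molecule gives charge to the other? What is the barrier, and where does the step stop? Behind both energies and geometries stands the neural network potential OrbMol v2. The potential was trained to match ωB97M-V with def2-TZVPD. A small network taught on related steps at the potential's target DFT level corrected both geometries and energies.

Take the distances. The saddle point shows a C6-C4 length of 2.17 Å and C2-O5 at 2.26 Å. The product has C6-C4 measuring 1.51 Å at the path's product end and C2-O5 measuring 1.44 Å at the path's end.

Now the bonds themselves. Here GFN2-xTB provided charges and Wiberg bond orders. The two new bonds carry a bond order of 0.27 for C6-C4 in the transition state and a bond order of 0.20 for C2-O5. Alongside them, the computation shows a bond order of 1.69 for C6-C2, a bond order of 2.11 for C4-N7 and a bond order of 1.36 for N7-O5.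

Which molecule gives, and which receives? The substrate has given up electron density at the transition state, and the cyclohexyl nitrile oxide has taken up electron density at the saddle point.

Now the energy. For what comes next, barriers are counted from the separate molecules, in gas-phase electronic energy. The step has an activation barrier of 8.0 kcal/mol. Its balance is a -53.5 kcal/mol reaction energy between the isolated, relaxed molecules of both sides. One initial conformer stands behind the barrier.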